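How high is the barrier for this step, `C1CC([C@@H]2C[C@@H:3]3[CH:9]=[N:6][C@H:4]2[N:7]=[N:2]3)C1>>C1CC([C@@H]2C[CH:3]=[CH:9][N:6]=[CH:4]2)C1.[N:2]#[N:7]`, and how much does that number depend on the level of theory?

Two bonds have to break, C3-N2 and N7-C4. Let's read the rest off the drawing. In the reactant, N2 and N7 link C3 to C4, and those two carbons belong to a six-membered ring that also holds C9, N6 and two further carbons, one of which bears the cyclobutyl group. N2 and N7 leave as dinitrogen, and N2-N7 ends as its triple bond. In the ring that stays behind, C3-C9 rises to a double bond, C4-N6 rises to a double bond, and N6-C9 drops to a single bond. The step drawn here, read from left to right, is a retro-Diels-Alder loss of dinitrogen from the bridged adduct of an azine and an alkene or allene.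

The saddle point and the minima on both sides were optimised at B3LYP-D3(BJ)/def2-SVP, and every other level in this answer is a single point on those geometries. So there are three questions for us. How high is the barrier? What energy separates the two sides? What does each further level give for those two numbers?

For the numbers here, unless the sentence names something else, read every energy as electronic energy at B3LYP-D3(BJ)/def2-SVP in the gas phase and every barrier as measured from the reactant at its lowest located minimum. We begin with the geometry's own level, where the step has a 7.8 kcal/mol barrier in electronic energy above the reactant at its lowest located minimum at B3LYP-D3(BJ)/def2-SVP in the gas phase. Between the two sides, the calculation finds a reaction energy that comes to -29.4 kcal/mol in electronic energy between the separate, relaxed molecules of the two sides at B3LYP-D3(BJ)/def2-SVP in the gas phase.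

Now let's take the single points, beginning with B3LYP/6-31G(d). The step has a 7.4 kcal/mol barrier in electronic energy above the reactant at its lowest located minimum at B3LYP/6-31G(d)//B3LYP-D3(BJ)/def2-SVP in the gas phase, and the two sides are separated by a reaction energy that comes to -32.6 kcal/mol in electronic energy between the separate, relaxed molecules of the two sides at B3LYP/6-31G(d)//B3LYP-D3(BJ)/def2-SVP in the gas phase. In electronic energy in the gas phase, the change from B3LYP-D3(BJ)/def2-SVP to B3LYP/6-31G(d)//B3LYP-D3(BJ)/def2-SVP moves the barrier, counted from the reactant at its lowest located minimum, by 0.4 kcal/mol: the two values count as about the same.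

What about M06-2X/6-31G(d)? This single point yields a 10.7 kcal/mol barrier in electronic energy above the reactant at its lowest located minimum at M06-2X/6-31G(d)//B3LYP-D3(BJ)/def2-SVP in the gas phase, alongside a reaction energy that comes to -28.4 kcal/mol in electronic energy between the separate, relaxed molecules of the two sides at M06-2X/6-31G(d)//B3LYP-D3(BJ)/def2-SVP in the gas phase. In electronic energy in the gas phase, the change from B3LYP-D3(BJ)/def2-SVP to M06-2X/6-31G(d)//B3LYP-D3(BJ)/def2-SVP raises the barrier, counted from the reactant at its lowest located minimum, by 2.9 kcal/mol.

Keep that name and change the basis set, and the step has a 9.9 kcal/mol barrier in electronic energy above the reactant at its lowest located minimum at M06-2X/def2-TZVP//B3LYP-D3(BJ)/def2-SVP in the gas phase, alongside a reaction energy that comes to -34.7 kcal/mol in electronic energy between the separate, relaxed molecules of the two sides at M06-2X/def2-TZVP//B3LYP-D3(BJ)/def2-SVP in the gas phase. In electronic energy in the gas phase, the change from B3LYP-D3(BJ)/def2-SVP to M06-2X/def2-TZVP//B3LYP-D3(BJ)/def2-SVP raises the barrier, counted from the reactant at its lowest located minimum, by 2.1 kcal/mol.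

Two levels remain, and PBE0-D3(BJ)/def2-TZVP is next. Here we have a 10.7 kcal/mol barrier in electronic energy above the reactant at its lowest located minimum at PBE0-D3(BJ)/def2-TZVP//B3LYP-D3(BJ)/def2-SVP in the gas phase, and the two sides are separated by a reaction energy that comes to -25.1 kcal/mol in electronic energy between the separate, relaxed molecules of the two sides at PBE0-D3(BJ)/def2-TZVP//B3LYP-D3(BJ)/def2-SVP in the gas phase. In electronic energy in the gas phase, the change from B3LYP-D3(BJ)/def2-SVP to PBE0-D3(BJ)/def2-TZVP//B3LYP-D3(BJ)/def2-SVP raises the barrier, counted from the reactant at its lowest located minimum, by 2.9 kcal/mol.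

Finally, we come to ωB97M-V/def2-TZVP. The same saddle point now carries an 11.3 kcal/mol barrier in electronic energy above the reactant at its lowest located minimum at ωB97M-V/def2-TZVP//B3LYP-D3(BJ)/def2-SVP in the gas phase, paired with a reaction energy that comes to -32.8 kcal/mol in electronic energy between the separate, relaxed molecules of the two sides at ωB97M-V/def2-TZVP//B3LYP-D3(BJ)/def2-SVP in the gas phase. In electronic energy in the gas phase, the change from B3LYP-D3(BJ)/def2-SVP to ωB97M-V/def2-TZVP//B3LYP-D3(BJ)/def2-SVP raises the barrier, counted from the reactant at its lowest located minimum, by 3.5 kcal/mol.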